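Which bonds have to be made and broken in `CC(C)/[CH:5]=[CH:3]/[CH2:6][Se@:4](C)=[O:8]>>CC(C)[C@H:5]([CH:3]=[CH2:6])[O:8][Se:4]C`, and how far does the barrier of this step depend on the calculation behind it?

Start with the two bonds that change outright: C5-O8 forms and C6-Se4 breaks. As drawn, from left to right, this step is a [2,3]-sigmatropic rearrangement of an allylic sulfoxide or selenoxide (the Mislow-Evans type).

Now take the reactant piece by piece. Se4 carries a methyl group, the oxygen O8 through a double bond, and the methylene carbon C6, and it is a stereocentre as drawn. O8 is bonded to Se4 alone. The three carbons C6, C3 and C5 make up the allyl chain. C6 bears two hydrogens and is joined by a single bond to C3. C3 bears one hydrogen and is joined by a double bond to C5. C5 bears one hydrogen and an isopropyl group. Neither the reactant nor the product contains a ring as drawn.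

Three further bonds change their order. Se4-O8 drops to a single bond. C5-C3 drops to a single bond, and C3-C6 rises to a double bond. At the saddle point, the reacting atoms C5, C3, C6, Se4 and O8 form a ring of five atoms.

The product `[CH2:6]=[CH:3][C@H:5]([O:8][Se:4]C)C(C)C` has a new bond from O8 to C5, and C5 is now a stereocentre bearing O8, a hydrogen, the isopropyl group and a vinyl group made of C3 and C6. Se4 now bears O8 and the methyl group.

Geometries from B3LYP-D3(BJ)/def2-SVP; on them electronic energies in the gas phase, barriers from the reactant at its lowest located minimum. From B3LYP-D3(BJ)/def2-SVP to ωB97M-V/def2-TZVP this step's barrier goes from 7.7 kcal/mol to 15.2 kcal/mol: by +7.5 kcal/mol. Among the 63 steps of its class computed alike the median move is +12.1 kcal/mol; between +7.2 kcal/mol and +13.2 kcal/mol lie eight of ten: this step lies inside that span. In eight of ten or more of these steps the class's median, added to the barrier at B3LYP-D3(BJ)/def2-SVP, gave the barrier at ωB97M-V/def2-TZVP to within 4.9 kcal/mol: on a next step of the class computed alike allow for that much. On this step itself 7.7 kcal/mol with the median added gives 19.8 kcal/mol, 4.6 kcal/mol from the 15.2 kcal/mol at ωB97M-V/def2-TZVP: within that allowance; with nothing added the two barriers lie 7.5 kcal/mol apart; this step is itself among the 63 steps counted.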